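The reactant `CC(C)[C:4](/[CH:8]=[N:6]/C)=[C:1](\C)[CH3:5]` has an isopropyl group on C4, and the same carbon bears the imine carbon C8, which carries one hydrogen. A double bond joins C4 to C1, and C1 bears two methyl groups: an unlabelled one and C5, the methyl carbon that holds H5. At the other end of the chain, N6 is double-bonded to C8 and carries a methyl group of its own. The product is `CC(C)/[C:4](=[CH:8]/[NH:6]C)[C:1](C)=[CH2:5]`. As drawn, from left to right, this step is a [1,5] sigmatropic shift of hydrogen from a methyl group, cis to the imine carbon and facing the lone pair of nitrogen, to the nitrogen of a 1-azadiene, giving a dienamine. The atoms C5, C1, C4, C8 and N6 form a chain of five, and H5 passes from one end of it to the other. On the product side the bond H5-N6 is new, and the bond H5-C5 is gone. C5-C1 rises to a double bond and C1-C4 drops to a single bond. C4-C8 rises to a double bond and C8-N6 drops to a single bond. In the product, C5 is a methylene end with two hydrogens, and N6 is an amine nitrogen bearing the former H5, a methyl group and C8. Only the level of the energy changes: the geometries are those of B3LYP-D3(BJ)/def2-SVP; all energies are electronic energies in the gas phase; each reaction energy is taken between the reactant and the product, each at its lowest located minimum. This step's reaction energy is 1.6 kcal/mol at M06-2X/def2-TZVP and 2.8 kcal/mol at ωB97M-V/def2-TZVP, a shift of +1.2 kcal/mol. Over 71 counted steps of this class, the median shift is +1.1 kcal/mol and eight of ten fall between +0.7 kcal/mol and +1.4 kcal/mol; this step, one of those counted, lies inside that span. Given a further step of the class, the class's rule gives its reaction energy at ωB97M-V/def2-TZVP as the one at M06-2X/def2-TZVP plus 1.1 kcal/mol, allowing 0.4 kcal/mol, as far as that span reaches from the median; the margin tells how well the one level can stand in for the other in this class, not how accurate either is. On this step: 1.6 kcal/mol plus 1.1 kcal/mol gives 2.7 kcal/mol; at ωB97M-V/def2-TZVP the calculation gives 2.8 kcal/mol; the difference, 0.1 kcal/mol, is inside the margin.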